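`C[C:7](C)=[S+:9][O-:5].C[C:8]#[C:1]c1cc(F)cc(F)c1`

Note to self on this saddle point: the ring of reacting atoms at the transition state has five atoms, C7, S9, O5, C1 and C8, and the reaction as drawn is `C[C:7](C)=[S+:9][O-:5].C[C:8]#[C:1]c1cc(F)cc(F)c1>>C[C:7]1(C)[S:9][O:5][C:1](c2cc(F)cc(F)c2)=[C:8]1C`.

As drawn, from left to right, this step is a 1,3-dipolar cycloaddition of a sulfine (a thiocarbonyl oxide) to an alkyne.

Read the partners off the drawing. On the left, C7 carries two methyl groups and is double-bonded to S9, which carries O5; S9 has the formal positive charge and O5 the formal negative one. On the right, C8 carries a methyl group, C1 carries the difluorophenyl ring, and a triple bond joins the two carbons. Two bonds form: C7-C8 and O5-C1. C7-S9 drops to a single bond, and C8-C1 drops to a double bond. In the product, S9 links C7 and O5, and C7 keeps both methyl groups.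

Where the structures come from: the saddle point and the minima on both sides were optimised at B3LYP-D3(BJ)/def2-SVP, and every other level here is a single point on those geometries. Open questions: how high is the barrier at that level, what is the energy of the whole step, and what do these two numbers come to at the other levels?

For all that follows, energies are given in electronic energy at B3LYP-D3(BJ)/def2-SVP in the gas phase, unless something else is named, and a barrier is counted from the complex of the two partners.

Starting with the geometry's own level, the calculation gives a 24.2 kcal/mol barrier in electronic energy above the complex of the two partners at B3LYP-D3(BJ)/def2-SVP in the gas phase. For the whole step, the result is a reaction energy in electronic energy between the minima at the two ends of the path at B3LYP-D3(BJ)/def2-SVP in the gas phase that comes to -46.5 kcal/mol.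

Next in line, as a single point, comes a 26.9 kcal/mol barrier in electronic energy above the complex of the two partners at B3LYP/6-31G(d)//B3LYP-D3(BJ)/def2-SVP in the gas phase. Going from B3LYP-D3(BJ)/def2-SVP to B3LYP/6-31G(d)//B3LYP-D3(BJ)/def2-SVP, in electronic energy in the gas phase, raises the barrier, counted from the complex of the two partners, by 2.6 kcal/mol. Its companion for the whole step is a reaction energy in electronic energy between the minima at the two ends of the path at B3LYP/6-31G(d)//B3LYP-D3(BJ)/def2-SVP in the gas phase that comes to -42.7 kcal/mol.

The remaining single point has a 22.7 kcal/mol barrier in electronic energy above the complex of the two partners at B3LYP-D3(BJ)/6-31G(d)//B3LYP-D3(BJ)/def2-SVP in the gas phase. Going from B3LYP-D3(BJ)/def2-SVP to B3LYP-D3(BJ)/6-31G(d)//B3LYP-D3(BJ)/def2-SVP, in electronic energy in the gas phase, lowers the barrier, counted from the complex of the two partners, by 1.6 kcal/mol. For the whole step, this single point returns a reaction energy in electronic energy between the minima at the two ends of the path at B3LYP-D3(BJ)/6-31G(d)//B3LYP-D3(BJ)/def2-SVP in the gas phase that comes to -46.7 kcal/mol. Outside that comparison, ωB97M-V/def2-TZVP, which benchmarks usually find more accurate, gives this step a barrier of 30.5 kcal/mol and a reaction energy of -40.6 kcal/mol on the same geometries.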